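`C[C:6]#[CH:2].C1CCC([S:8][OH:1])C1>>C/[CH:6]=[CH:2]/[S@:8](C1CCCC1)=[O:1]`

`C[C:6]#[CH:2].COC(OC)[S:8][OH:1]>>COC(OC)[S@:8](/[CH:2]=[CH:6]/C)=[O:1]`

The pair shown is made of two reactions of a single class: from left to right as drawn, a syn addition of a sulfenic acid to an alkyne over five centres, giving the vinyl sulfoxide each time.

Both reactions start from the same alkyne, propyne, with its methyl group on C6 and its terminal hydrogen on C2. Beside it on the left-hand side stands a sulfenic acid: S8 carries O1, and O1 carries H1. The right-hand side of each reaction holds one molecule, a vinyl sulfoxide. Two bonds are new on the right: C2-S8 forms, and C6-H1 forms. O1-H1 breaks. The acid's hydrogen has gone to the alkyne carbon with the methyl group, and the sulfur stands on the terminal carbon. C6-C2, a triple bond on the left, is a double bond on the right. The link between sulfur and oxygen is drawn single on the left and double on the right.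

The one thing changed from one member to the other is the group on S8. In the cyclopentyl member it is a five-membered carbon ring, joined to S8 through a ring carbon. In the dimethoxymethyl member it is one carbon bearing two methoxy groups, joined to S8 through that carbon. On the left-hand side of each reaction the group sits on S8, next to O1. On the right-hand side it sits on the same S8, which now also bears C2.

Either member's reaction energy is a difference between the separate, relaxed molecules of the two sides: right-hand side less left-hand side; structures are not part of the comparison: reactants and products are the gas-phase ones in both media; two reaction energies within 1.0 kcal/mol of each other are too close to call; otherwise the more negative one is named as the lower; neither the kind of energy nor the level changes: each number is an electronic reaction energy at B3LYP-D3(BJ)/def2-SVP.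

For the reaction energy in the gas phase the calculation returns -27.7 kcal/mol for the cyclopentyl member and -24.6 kcal/mol for the dimethoxymethyl member; the two differ by 3.1 kcal/mol, with the cyclopentyl member the lower.

In a conductor-like polarizable continuum model of acetonitrile the cyclopentyl member shows a reaction energy of -26.5 kcal/mol, the dimethoxymethyl member one of -23.6 kcal/mol; the cyclopentyl member's reaction energy is the lower of the two, by 2.9 kcal/mol.

Subtracting the cyclopentyl member's reaction energy from the dimethoxymethyl member's gives the energy of a formal exchange: the dimethoxymethyl member's reaction forwards, the cyclopentyl member's backwards.

The cyclopentyl member's reaction energy shifts by +1.2 kcal/mol between the gas phase and the conductor-like model of acetonitrile; the dimethoxymethyl member's shifts by +1.0 kcal/mol; the difference between the two changes by 0.2 kcal/mol, from +3.1 kcal/mol to +2.9 kcal/mol.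

In this class, where 217 pairs of 172 reactions are counted, a pair's difference changes by a median of 0.5 kcal/mol, against 0.7 kcal/mol for a reaction energy alone, both as sizes; in eight pairs out of ten the change is 0.9 kcal/mol or less; ranking is possible in the gas phase for 144 pairs: in the conductor-like model of acetonitrile the ranking comes out the same in 133, opposite in none, too close to call in 11; this pair is part of that count.

For one more pair from the class, the difference in the gas phase serves as the estimate in the conductor-like model of acetonitrile, to within 0.9 kcal/mol eight times out of ten; the ranking is kept in 133 of 144 ranked pairs; the 0.5 kcal/mol of a difference compares with 0.7 kcal/mol for a reaction energy on its own: larger, though not double; whether the continuum model is right in itself, these counts do not say.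

This pair's own difference changes by 0.2 kcal/mol between the two settings, within the rule's 0.9 kcal/mol; the ranking is the same both times: the cyclopentyl member lies lower in the gas phase and in the conductor-like model of acetonitrile.

How often such an estimate holds was counted on some computed cases of the class; for further cases it may hold less often.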